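The forecaster could see the two drawn structures, the bonds that change and the questions asked; it could see no number of the calculation. The reactant is `C[C:4](C)=[CH:2][NH:8][CH:9]=O` and the product is `[H]/[N:8]=[CH:2]\[C:4](C)(C)[CH:9]=O`. In the reactant the formyl carbon C9 is bonded to N8, which also carries a hydrogen and is bonded to C2. C2 is doubly bonded to C4, and C4 carries two methyl groups. In the product C9 is bonded to C4, which now has four carbon neighbours. Between the two pictures C4-C9 forms and N8-C9 breaks. The drawn double bond stands between C2 and C4 in the reactant and between N8 and C2 in the product. The four reacting atoms N8, C2, C4 and C9 make up a ring of four atoms at the transition state.

The forecaster reasoned that a shift of the formyl group over so short a span would have no easy way of happening in one act, so that the barrier should be high. It reasoned that the nitrogen lone pair of the reactant would be shared with both the carbonyl group and the carbon-carbon double bond. The product was expected to give up both kinds of stabilisation. The forecaster concluded that the step should cost energy and that the transition state should therefore be late. In the forecaster's view the new carbon-carbon bond would be fairly short at the saddle point, and the old carbon-nitrogen bond would be clearly stretched. The two methyl groups were thought to help the new bond somewhat, but the forecaster judged that they could not make up for the lost conjugation.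

The energies are electronic energies at B3LYP-D3/TZVP in the gas phase, each side as the set optimised it: the energies and the saddle point come from the RGD1 data set, which assigned the saddle point to this reaction with a trained classifier and reports no path followed from it at a DFT level. Ours are the bond orders (Wiberg, IAO basis) and the IAO charges, at B3LYP-D3(BJ)/def2-SVP on the set's geometries.

At the saddle point the calculation gives C4-C9 at 2.19 Å and N8-C9 at 2.07 Å at the transition state. The bond orders of the same two bonds come out as a bond order of 0.33 for C4-C9 and a bond order of 0.36 for N8-C9. The other two bonds of the ring show a bond order of 1.30 for N8-C2 and a bond order of 1.27 for C4-C2. On how far each has come: C4-C9 has made 33% of its change in bond order, and N8-C9 has made 72% of its change in bond order. For the pair as a whole, on average the two forming and breaking bonds stand at 52% of their change in bond order.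

For the energies, the calculation gives a barrier of 75.7 kcal/mol above the reactant. Between the two sides it gives a reaction energy of 17.2 kcal/mol. For the back reaction it gives a reverse barrier above the product that comes to 58.5 kcal/mol.

On the height of the barrier: the blind forecast of 40.0 kcal/mol for the barrier came out 35.7 kcal/mol too low. On the position of the saddle point: the blind forecast that the transition state would be late does not hold: the saddle point is central. On the forming bond: the blind forecast of 2.05 Å for C4-C9 at the transition state came out 0.14 Å too short, which counts as a hit. On the breaking bond: the forecast of 1.85 Å for N8-C9 came out 0.22 Å too short.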